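I look at the step as drawn: `COC(=O)[c:1]1nc[cH:7][n:8][n:2]1.CCO[C:4]#[CH:6]>>CCO[c:4]1[c:1](C(=O)OC)nc[cH:7][cH:6]1.[N:8]#[N:2]`. The forecaster thought at once of an electron-poor ring meeting an electron-rich alkyne. It reasoned that the ester group on C1 would pull electron density out of the ring. It reasoned that the ethoxy group on C4 would push electron density into the alkyne. The forecaster expected a good match between the two molecules. The forecaster guessed a barrier from that match, counted from the complex of the two molecules. The new carbon-carbon bonds should be only partly formed at the saddle point, so the forecaster pictured the ring as still largely intact. C1-N2 and N8-C7 should be stretched there. The forecaster expected C1-N2 to be stretched more than N8-C7, since the ester-bearing carbon should be the more perturbed. Dinitrogen should leave only beyond the saddle point, and the forecaster concluded that the transition state would lie early.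

Now I turn to the calculation. As drawn, from left to right, this step is a Diels-Alder reaction of a triazine or pyridazine with an alkyne in which dinitrogen leaves in the same kinetic step. From the saddle point the path followed at this level leads down to the aromatic ring and N2 and passes the bicyclic adduct's geometry without stopping at a minimum. Partner A is `COC(=O)[c:1]1nc[cH:7][n:8][n:2]1`, which bears C1, N2, C7 and N8, and partner B is `[CH:6]#[C:4]OCC`, which bears C4 and C6. I fix the atoms before anything else. N2 and N8 are bonded to each other. N2 is bonded to C1, and N8 is bonded to C7. Two bonds form, C1-C4 and C7-C6. Two bonds break, C1-N2 and N8-C7.

The saddle point comes with a single imaginary frequency of 468i cm-1. I take the breaking bonds one at a time. Along C1-N2 I find a C1-N2 distance of 1.34 Å at the reactant end of the path, then a C1-N2 distance of 1.37 Å at the transition state. The forecast of 1.40 Å for C1-N2 was 0.03 Å too long, which counts as a hit. For N8-C7 the pair is an N8-C7 distance of 1.33 Å at the reactant end of the path and an N8-C7 distance of 1.40 Å at the transition state. The forecast of 1.37 Å for N8-C7 was 0.03 Å too short, which counts as a hit.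

I move to the bonds that form. C7-C6 at the transition state, 1.93 Å, is shorter than C1-C4, 2.63 Å. The path ends with a C1-C4 distance of 1.41 Å at the product end of the path and a C7-C6 distance of 1.39 Å.

I fix my terms for the next question. Charges are IAO charges and bond orders are Wiberg bond orders in the IAO basis, at B3LYP-D3(BJ)/def2-SVP. The bond order of C1-C4 at the transition state, 0.14, is smaller than that of C7-C6, 0.49. The bond order of C1-N2 at the transition state, 1.28, is larger than that of N8-C7, 1.20. By these bond orders and the distances above, the forecaster's guess that C1-N2 would be stretched more than N8-C7 does not hold. I commit to the progress of the new bonds: C7-C6 has made 34% of its change in bond order at the transition state, and C1-C4 has made 11% of its change in bond order. On average the four forming and breaking bonds stand at 19% of their change in bond order. The blind forecast that the transition state would be early holds: the saddle point is early.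

Energy is the remaining question. The level is ωB97M-V/def2-TZVP//B3LYP-D3(BJ)/def2-SVP in the gas phase and the energies are given in electronic energy with zero-point energy, unless something else is named; a barrier is counted from the complex of the two partners. I begin with the cost of bending the two molecules. The electronic distortion energy of partner A at B3LYP-D3(BJ)/def2-SVP in the gas phase, 22.9 kcal/mol, is larger than that of partner B, 12.3 kcal/mol. The whole path comes to a reaction energy of -103.4 kcal/mol in electronic energy with zero-point energy between the minima at the two ends of the path at ωB97M-V/def2-TZVP//B3LYP-D3(BJ)/def2-SVP in the gas phase. I come to the barrier itself. Keeping the structures of the saddle point and of the minima on both sides as B3LYP-D3(BJ)/def2-SVP gave them, the barrier in electronic energy with zero-point energy above the complex of the two partners in the gas phase is 23.3 kcal/mol at B3LYP-D3(BJ)/def2-SVP, 21.6 kcal/mol at B3LYP-D3(BJ)/6-31G(d), 27.8 kcal/mol at ωB97X-D/6-311+G(d,p), 27.0 kcal/mol at ωB97X-D/def2-SVP and 28.2 kcal/mol at ωB97M-V/def2-TZVP. The blind forecast of 22.0 kcal/mol for the barrier in electronic energy with zero-point energy above the complex of the two partners at ωB97M-V/def2-TZVP//B3LYP-D3(BJ)/def2-SVP in the gas phase was 6.2 kcal/mol too low.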